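The question is which bonds change in the reaction `C[C:3](C)=[S+:5][O-:1].Fc1cc(F)cc([C:9]#[CH:4])c1>>C[C:3]1(C)[S:5][O:1][C:9](c2cc(F)cc(F)c2)=[CH:4]1`, and how high the barrier of this step is.

Begin with the groups on the reacting atoms. In `C[C:3](C)=[S+:5][O-:1]`, C3 carries two methyl groups and is joined by a double bond to S5. S5 stands in the middle of a chain of three atoms, and it carries O1 through a single bond. The drawing puts a formal positive charge on S5 and a formal negative charge on O1. In `[CH:4]#[C:9]c1cc(F)cc(F)c1`, a triple bond joins C9 and C4. C4 is the terminal carbon and carries one hydrogen. C9 carries the difluorophenyl group, whose two fluorine atoms stand meta to the ring carbon bonded to C9. The fluorine atoms and the methyl groups stay where they are in the product.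

The chain has two ends, O1 and C3, and the triple bond has two ends, C9 and C4, so two new bonds can join the two molecules into a ring. The product `C[C:3]1(C)[CH:4]=[C:9](c2cc(F)cc(F)c2)[O:1][S:5]1` shows which end goes to which. O1 is bonded to C9, the carbon with the difluorophenyl group, and C3 is bonded to C4, the carbon with the hydrogen. C3-C4 is a new bond and O1-C9 is a new bond. At C3, the double bond to S5 is gone: C3-S5 drops to a single bond, and C3 now has four single bonds, to two methyl groups, S5 and C4. C4-C9 drops to a double bond, so the ring keeps one double bond. S5-O1 is drawn as a single bond on both sides, and the formal charges of the reactant are absent from the product as drawn. Read around the product, the ring has five members: C3, S5, O1, C9 and C4.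

At the saddle point the reacting atoms form a ring of five atoms. What remains is the height of that saddle point.

No structure was relaxed in a solvent: each number there rests on single points at the gas-phase geometries and is set against the gas phase; energies are electronic, at B3LYP-D3(BJ)/def2-SVP, the barrier counted from the complex of the two partners; 0.5 kcal/mol or less counts as about the same. For the step that closes this ring, the calculation gives a barrier of 22.4 kcal/mol in the gas phase. In the conductor-like model acetonitrile raises the barrier by 0.9 kcal/mol and toluene raises it by 0.5 kcal/mol: the second counts as about the same as in the gas phase. In SMD acetonitrile lowers the barrier by 0.1 kcal/mol and toluene lowers it by 0.6 kcal/mol: the first counts as about the same as in the gas phase. For toluene SMD leaves the barrier 1.1 kcal/mol below the conductor-like model's, the larger of the two gaps between the models. By charge is meant the IAO charge. The labelled atoms are O1 and S5, C3 with its two methyl groups, and C4 and C9 of the triple bond; at them C3-C4 and O1-C9 form, C3-S5 drops to a single bond and C4-C9 drops to a double bond. The labelled atoms bear 0.30 e less charge, whatever its sign, at the transition state than at the reactant end of the path. Take 100 steps computed alike whose labelled atoms bear over 0.10 e less charge, signs aside, at the transition state: acetonitrile in the conductor-like model lowers the barrier in 31 of them, leaves it about the same in 35 and raises it in 34; this step is among the 34 with the higher barrier; in SMD acetonitrile leaves this step's barrier about the same. B3LYP-D3(BJ)/def2-SVP puts this step's gas-phase barrier too low: on the same geometries ωB97M-V/def2-TZVP gives 29.9 kcal/mol.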